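As drawn, the two reactants `[CH3:2][CH2:9]/[C:7](C)=[N:8]/N` and `[CH3:2][CH2:9]/[C:7](C)=[N:8]/O` share one carbon skeleton. C7 carries a methyl group, is doubly bonded to N8 and singly bonded to the methylene carbon C9, and C9 bears the methyl carbon C2. In the products `[CH2:9]=[C:7](C)[N:8]([CH3:2])N` and `[CH2:9]=[C:7](C)[N:8]([CH3:2])O` the methyl carbon C2 stands on N8. Between the two pictures C2-N8 forms and C9-C2 breaks, while C9-C7 rises to a double bond and C7-N8 drops to a single bond. At the transition state the reacting atoms C2, C9, C7 and N8 make a ring of four atoms. The single change in the pair is the group on N8, amino in one member and hydroxy in the other. It sits directly on the atom that receives the new bond, and it is two bonds removed from C9.

From the structures alone, the forecaster reasoned that the barrier would depend on how willingly N8 accepts the incoming methyl group. It thought that this methyl group would carry partial positive character, so that N8 would act as a nucleophile. The forecaster argued that a neighbouring lone pair on the amino nitrogen should make N8 a stronger nucleophile and should steady positive charge growing on it. The hydroxy oxygen was expected to draw electron density away from N8 and to leave the forming bond with weaker support. The forecaster therefore expected the amino member to have the lower barrier, with a clear separation between the two.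

On conventions, barriers are counted from the reactant as the data set optimised it on its own; unless something else is named they are given in electronic energy, in the gas phase, at B3LYP-D3/TZVP. The energies are the RGD1 data set's own, at B3LYP-D3/TZVP; the set assigned each saddle point to its reaction with a trained classifier and reports no path followed from any of them at a DFT level; bond orders and charges are ours, at B3LYP-D3(BJ)/def2-SVP on the data set's geometries. On which member lies below the other: the blind forecast that the amino member would have the lower barrier holds: the barrier in electronic energy at B3LYP-D3/TZVP in the gas phase (above the reactant as the data set optimised it on its own) for the amino member, 89.3 kcal/mol, is lower than that for the hydroxy member, 91.5 kcal/mol. In the calculation, the barrier in electronic energy at B3LYP-D3/TZVP in the gas phase (above the reactant as the data set optimised it on its own) of the hydroxy member lies 2.2 kcal/mol above that of the amino member. As to the size of that separation, the blind forecast of 4.0 kcal/mol for the gap by which the amino member would lie below the other, both barriers taken in electronic energy at B3LYP-D3/TZVP in the gas phase (above the reactant as the data set optimised it on its own), came out 1.8 kcal/mol too large, which counts as a hit.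

The group that was changed stands on N8. The bond to ask about next is C2-N8, and then its counterpart C9-C2. For what follows, bond orders are Wiberg bond orders in the IAO basis, at B3LYP-D3(BJ)/def2-SVP on the data set's geometries. Set side by side, the two members are about the same in the mean share of their change in bond order that the two forming and breaking bonds have made, the share of its change in bond order that C2-N8 has made, the share of its change in bond order that C9-C2 has made and the synchronicity, all at the transition state. Within the amino member alone, at the transition state of the amino member, C2-N8 is less advanced than C9-C2. On the position of the saddle point between the two sides, the transition state is central in both members. What remains is the product side, where N8 carries both the varied group and the methyl carbon C2: the reaction energy in electronic energy at B3LYP-D3/TZVP in the gas phase (between the molecules of the two sides, each as the data set optimised it on its own) for the amino member, 15.1 kcal/mol, is lower than that for the hydroxy member, 18.4 kcal/mol.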